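`COC(=O)C[N+:2]([B-:5](Cl)(Cl)[CH2:9][CH:1]=[CH2:4])=[CH2:6]`

The ring to watch runs from B5 through C9, C1, C4 and C6 to N2 and back to B5: six atoms, with the gap between C4 and C6 still open on the left-hand side. The step as drawn is `COC(=O)C[N+:2]([B-:5](Cl)(Cl)[CH2:9][CH:1]=[CH2:4])=[CH2:6]>>COC(=O)C[N:2]([B:5](Cl)Cl)[CH2:6][CH2:4][CH:1]=[CH2:9]`. The step drawn here, read from left to right, is a transfer of the allyl group from boron to the imine carbon within the adduct of an allylborane with an imine, over a ring of six, giving an aminoborane. On the left, boron bears two chlorine atoms and the allyl group, joined through C9, and nitrogen bears the methylene that leads to the ester group and a double bond to C6, with a formal charge on each of boron and nitrogen. Going to the right, C4-C6 forms and C9-B5 breaks. C1-C9 rises to a double bond, C4-C1 drops to a single bond, and N2-C6 drops to a single bond. In the calculation, the six atoms of the ring lie in a boat at the saddle point.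

How high is the pass between these two ends? Which number does a chemist quote as the barrier, when one saddle point can be counted in several kinds of energy? And where does the step end up?

To start with the convention, the level is ωB97M-V/def2-TZVP//B3LYP-D3(BJ)/def2-SVP in the gas phase, the energies are given in electronic energy and a barrier is counted from the reactant at its lowest located minimum, unless something else is named. The bare electronic energy puts the step at a barrier of 16.5 kcal/mol in electronic energy above the reactant at its lowest located minimum at ωB97M-V/def2-TZVP//B3LYP-D3(BJ)/def2-SVP in the gas phase. With zero-point energy included, the step stands at a barrier of 16.5 kcal/mol in electronic energy with zero-point energy above the reactant at its lowest located minimum at ωB97M-V/def2-TZVP//B3LYP-D3(BJ)/def2-SVP in the gas phase. Enthalpy comes next, and here the step shows a barrier of 15.8 kcal/mol in enthalpy above the reactant at its lowest located minimum at ωB97M-V/def2-TZVP//B3LYP-D3(BJ)/def2-SVP in the gas phase. Free energy is the kind many of us reach for when planning a reaction, and the step has a barrier of 18.0 kcal/mol in free energy (harmonic, 1 atm) above the reactant at its lowest located minimum at ωB97M-V/def2-TZVP//B3LYP-D3(BJ)/def2-SVP in the gas phase. Seen as a shift, going from electronic energy to free energy (harmonic, 1 atm) at B3LYP-D3(BJ)/def2-SVP in the gas phase raises the barrier, counted from the reactant at its lowest located minimum, by 1.5 kcal/mol.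

The soft vibrations get a separate treatment. The treatment of low modes after Grimme places each vibration's entropy between that of a harmonic oscillator and that of a free rotor, the softer the vibration the closer to the rotor, while zero-point energy and enthalpy stay harmonic. Treated this way, the step comes out at a barrier of 17.4 kcal/mol in free energy (low modes after Grimme, 1 atm) above the reactant at its lowest located minimum at ωB97M-V/def2-TZVP//B3LYP-D3(BJ)/def2-SVP in the gas phase.

The standard state is the remaining choice. With harmonic vibrations the step then has a barrier of 18.0 kcal/mol in free energy (harmonic, 1 M) above the reactant at its lowest located minimum at ωB97M-V/def2-TZVP//B3LYP-D3(BJ)/def2-SVP in the gas phase. With the low modes after Grimme it has a barrier of 17.4 kcal/mol in free energy (low modes after Grimme, 1 M) above the reactant at its lowest located minimum at ωB97M-V/def2-TZVP//B3LYP-D3(BJ)/def2-SVP in the gas phase.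

That leaves the far end of the path, the aminoborane. The step ends on a reaction energy that comes to -24.0 kcal/mol in electronic energy between the minima at the two ends of the path at B3LYP-D3(BJ)/def2-SVP in the gas phase. The same two minima show a reaction energy that comes to -23.6 kcal/mol in electronic energy between the minima at the two ends of the path at ωB97M-V/def2-TZVP//B3LYP-D3(BJ)/def2-SVP in the gas phase.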